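The bonds I have to make and break stand in this drawing: `CC(=O)[CH:8]=[N+:6]=[N-:9].Clc1ccccc1C[C:4]#[CH:5]>>CC(=O)[C@@H:8]1[N:6]=[N:9][CH:5]=[C:4]1Cc1ccccc1Cl`. C8-C4 forms. N9-C5 forms. Those are the two new bonds. Nothing is drawn as breaking outright. C8-N6 drops to a single bond. C4-C5 drops from a triple bond to a double bond.

I check the ends of the new bonds. C8 carries a hydrogen and the carbonyl group. C5 carries a hydrogen. C4 carries the methylene group that links it to the chlorinated benzene ring. In the drawn product, C8, N6, N9, C5 and C4 close a ring of five atoms. As drawn, from left to right, this step is a 1,3-dipolar cycloaddition of a diazo compound to an alkyne.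

Now I turn to the calculation. At the saddle point the reacting atoms form a ring of five atoms, and the carbonyl group on C8 is s-trans. The saddle point and the minima on both sides were optimised at B3LYP-D3(BJ)/def2-SVP in the gas phase. Every other level I use here is a single point on those geometries.

I have three questions. How high is the barrier at the level of the optimisation? What does each of the other levels give? How far does each value stand from the one I start with?

What follows is electronic energy at B3LYP-D3(BJ)/def2-SVP in the gas phase, with each barrier counted from the separated molecules, wherever nothing else is named. I start with the optimisation level, where the calculation has a 12.9 kcal/mol barrier in electronic energy above the separated molecules at B3LYP-D3(BJ)/def2-SVP in the gas phase. Now the single points, one at a time. The opening one brings a 16.1 kcal/mol barrier in electronic energy above the separated molecules at M06-2X/6-31G(d)//B3LYP-D3(BJ)/def2-SVP in the gas phase. Then I read a 20.6 kcal/mol barrier in electronic energy above the separated molecules at M06-2X/def2-TZVP//B3LYP-D3(BJ)/def2-SVP in the gas phase. A third single point yields a 12.7 kcal/mol barrier in electronic energy above the separated molecules at PBE0-D3(BJ)/def2-SVP//B3LYP-D3(BJ)/def2-SVP in the gas phase. The last one gives a 16.6 kcal/mol barrier in electronic energy above the separated molecules at ωB97X-D/def2-SVP//B3LYP-D3(BJ)/def2-SVP in the gas phase.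

Next I go to the other end of the path. What does each level give for the whole step, from the separated molecules to `CC(=O)[C@@H]1N=NC=C1Cc1ccccc1Cl`? The optimisation level has a reaction energy that comes to -50.1 kcal/mol in electronic energy between the separate, relaxed molecules of the two sides at B3LYP-D3(BJ)/def2-SVP in the gas phase. The opening single point brings a reaction energy that comes to -54.0 kcal/mol in electronic energy between the separate, relaxed molecules of the two sides at M06-2X/6-31G(d)//B3LYP-D3(BJ)/def2-SVP in the gas phase. Then I read a reaction energy that comes to -45.1 kcal/mol in electronic energy between the separate, relaxed molecules of the two sides at M06-2X/def2-TZVP//B3LYP-D3(BJ)/def2-SVP in the gas phase. The third yields a reaction energy that comes to -58.5 kcal/mol in electronic energy between the separate, relaxed molecules of the two sides at PBE0-D3(BJ)/def2-SVP//B3LYP-D3(BJ)/def2-SVP in the gas phase. The last one gives a reaction energy that comes to -56.3 kcal/mol in electronic energy between the separate, relaxed molecules of the two sides at ωB97X-D/def2-SVP//B3LYP-D3(BJ)/def2-SVP in the gas phase.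

Back to the barrier. I set each value beside my starting value, keeping the sequence of levels. With B3LYP-D3(BJ)/def2-SVP as the reference, M06-2X/6-31G(d)//B3LYP-D3(BJ)/def2-SVP gives a barrier, counted from the separated molecules, that is 3.2 kcal/mol higher, in electronic energy in the gas phase. With B3LYP-D3(BJ)/def2-SVP as the reference, M06-2X/def2-TZVP//B3LYP-D3(BJ)/def2-SVP gives a barrier, counted from the separated molecules, that is 7.7 kcal/mol higher, in electronic energy in the gas phase. With B3LYP-D3(BJ)/def2-SVP as the reference, PBE0-D3(BJ)/def2-SVP//B3LYP-D3(BJ)/def2-SVP moves the barrier, counted from the separated molecules, by no more than 0.2 kcal/mol, in electronic energy in the gas phase: the two values count as about the same. With B3LYP-D3(BJ)/def2-SVP as the reference, ωB97X-D/def2-SVP//B3LYP-D3(BJ)/def2-SVP gives a barrier, counted from the separated molecules, that is 3.7 kcal/mol higher, in electronic energy in the gas phase.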